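I read the drawing first. The reactant is `[H]/N=[C:8](\C)[C:7](=O)[NH:9]O`. C8 is an imine carbon: it bears a double bond to an imine nitrogen, a methyl group, and a single bond to C7. C7 is a carbonyl carbon, bonded to oxygen, to C8 and to N9. N9 bears a hydroxyl group and the hydrogen H9. That is all I need of the surroundings.

Now the products. One is `[H]/N=[CH:8]\C`, where C8 holds the former H9. The other is `O=[C:7]=[N:9]O`, where C7 sits between oxygen and N9 with a double bond on each side. I commit to the list of changes. C8-H9 forms. N9-H9 breaks. C7-C8 breaks. N9-C7 rises to a double bond. The reacting atoms are N9, H9, C8 and C7, so they close a ring of four atoms at the saddle point.

What would one expect from the structures alone? The forecaster pictured the hydrogen moving over the short edge of that ring, and it reasoned that overlap would be poor at both partners. The forecaster judged that the new bond at C8 and the new double bond at C7 could not both be well established at once, so a costly step was expected. The forecaster thought the imine group might help by accepting H9 as a proton-like species. The forecaster argued that the hydroxyl group on N9 should make that nitrogen more acidic and ease the release of H9. It reasoned that two separate products with a cumulated double bond should lie above the reactant, so the saddle point should lean toward the products. The forecaster expected the bond from nitrogen to H9 to have given up more of its order than the bond from C8 to H9 had taken up.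

I turn to the geometry at the saddle point. Where is H9? The calculation gives C8-H9 at 1.35 Å at the transition state and N9-H9 at 1.34 Å. For the forming bond, the forecast of 1.40 Å for C8-H9 came out 0.05 Å too long, which counts as a hit. For the breaking one, the forecast of 1.32 Å for N9-H9 came out 0.02 Å too short, which counts as a hit. The opposite edge of the ring comes next, and the calculation gives C7-C8 at 1.96 Å.

Lengths alone do not tell me how far each bond has come. I need bond orders, and a convention for them: the charges are IAO charges and the bond orders are of Wiberg's kind, in the IAO basis, at B3LYP-D3(BJ)/def2-SVP on the data set's geometries. On the three shares: C8-H9 has made 43% of its change in bond order at the transition state, N9-H9 has made 58% of its change in bond order, and C7-C8 has made 57% of its change in bond order. For the two breaking bonds the calculation finds that N9-H9 and C7-C8 are about equally far along at the transition state. On the two bonds to H9: the blind forecast that N9-H9 would be further along than C8-H9 at the transition state has the numbers leaning in its favour: they put N9-H9 ahead, though not by enough on every measure for a firm call. The fourth bond of the ring shows up as N9-C7 with a bond order of 1.49 at the transition state. On where the saddle point stands between the two sides, the calculation says that this is a central transition state.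

Is H9 proton-like there? The calculation gives H9 with a charge of 0.26 e at the transition state and C8 with a charge of 0.01 e.

Only now the energies. A convention before any of them: unless something else is named, an energy here is an electronic energy at B3LYP-D3/TZVP in the gas phase, and a barrier is counted from the reactant as the data set optimised it on its own. The energies are the RGD1 data set's own, at B3LYP-D3/TZVP; the set assigned the saddle point to this reaction with a trained classifier and reports no path followed from it at a DFT level; bond orders and charges are ours, at B3LYP-D3(BJ)/def2-SVP on the data set's geometries. How high is the climb? The calculation gives a barrier of 81.4 kcal/mol in electronic energy at B3LYP-D3/TZVP in the gas phase (above the reactant as the data set optimised it on its own). Held against that number, the blind forecast of 58.0 kcal/mol for the barrier in electronic energy at B3LYP-D3/TZVP in the gas phase (above the reactant as the data set optimised it on its own) came out 23.4 kcal/mol too low. How do the two sides compare? The calculation gives a reaction energy of 30.7 kcal/mol in electronic energy at B3LYP-D3/TZVP in the gas phase (between the molecules of the two sides, each as the data set optimised it on its own). For the back reaction the calculation gives a reverse barrier of 50.6 kcal/mol in electronic energy at B3LYP-D3/TZVP in the gas phase (above the separate products, each as the data set optimised it on its own).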